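`CO[C:2](=[CH2:5])[CH-:7][N+:1](C)=[CH2:8]>>CO[C:2]1=[CH:7][N:1](C)[CH2:8][CH2:5]1`

`CC(C)(C)O[C:2](=[CH2:5])[CH-:7][N+:1](C)=[CH2:8]>>CC(C)(C)O[C:2]1=[CH:7][N:1](C)[CH2:8][CH2:5]1`

Each of the two reactions drawn here, read from left to right, is a 1,5-electrocyclisation of a C-vinyl azomethine ylide.

The single change between the two structures is the alkoxy group on C2: a methoxy group in the methoxy member, a tert-butoxy group in the tert-butoxy member. Each reactant is an open chain of five atoms in the order C5, C2, C7, N1, C8. The methylene carbon C5 is doubly bonded to C2, and C2 is singly bonded to C7. The methine carbon C7 carries a formal negative charge and is bonded to N1. N1 carries a formal positive charge and a methyl group, and it is doubly bonded to the methylene carbon C8. The bond changes are the same in both members. C8-C5 forms between the two methylene ends, so the chain closes. In the same step, C2-C5 drops to a single bond, N1-C8 drops to a single bond and C7-C2 rises to a double bond. The oxygen of the changed group is attached to C2, which gains no neighbour and loses none. C2 stands next to C5, an atom that gains a bond. Each product is a neutral five-membered ring of C2, C7, N1, C8 and C5, with the methyl group still on N1 and the member's alkoxy group still on C2.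

Both levels are asked on one set of geometries, optimised at B3LYP-D3(BJ)/def2-SVP; either member's barrier starts from the reactant at its lowest located minimum; every barrier below is an electronic energy in the gas phase; no lower barrier is named where the two lie within 1.0 kcal/mol. At B3LYP/def2-SVP the barrier is 14.0 kcal/mol for the methoxy member and 10.2 kcal/mol for the tert-butoxy member: the tert-butoxy member has the lower one, by 3.8 kcal/mol. For the methoxy member the barrier at B3LYP-D3(BJ)/def2-SVP is 13.2 kcal/mol, for the tert-butoxy member it is 10.1 kcal/mol, a gap of 3.1 kcal/mol with the tert-butoxy member as the lower. The methoxy member's barrier moves by -0.8 kcal/mol from B3LYP/def2-SVP to B3LYP-D3(BJ)/def2-SVP, the tert-butoxy member's by -0.1 kcal/mol; the tert-butoxy member's barrier less the methoxy member's makes a gap of -3.8 kcal/mol before the change and of -3.1 kcal/mol after, a move of 0.7 kcal/mol. For the 123 pairs counted in this class, which 79 reactions make up, the median size of a barrier's move is 0.2 kcal/mol, that of a gap's move 0.1 kcal/mol; 0.6 kcal/mol or less holds for eight of ten gaps; 65 of the pairs have a gap that is called at B3LYP/def2-SVP: at B3LYP-D3(BJ)/def2-SVP the order is kept in 59 of these, turned round in none and too close to call in 6; this pair is one of those counted. Turning to a further pair of the class, the gap at B3LYP/def2-SVP carries over to B3LYP-D3(BJ)/def2-SVP as it is, within 0.6 kcal/mol in eight cases of ten; the barriers themselves move at least twice as far: 0.2 kcal/mol in the median against 0.1 kcal/mol; these numbers leave aside how near either level comes to the truth. This pair's own move of the gap, 0.7 kcal/mol, lies beyond the 0.6 kcal/mol of eight in ten; the order of the two holds, with the tert-butoxy member the lower at B3LYP/def2-SVP as at B3LYP-D3(BJ)/def2-SVP.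

How often such an estimate holds was counted on some computed cases of the class; for further cases it may hold less often.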